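In `COC(=O)[C@:4]12C[C@H](OC)[C@H:6]([CH:8]=[CH:1]1)[O:5][C:2]2=O>>COC(=O)[C:4]1=[CH:1][CH:8]=[CH:6][C@@H](OC)C1.O=[C:2]=[O:5]`, an ester group sits on C4 and a methoxy group sits on the ring carbon next to C6.

The step drawn here, read from left to right, is a retro-Diels-Alder loss of carbon dioxide from the bicyclic adduct of a 2-pyrone and an alkene.

The left side holds a single molecule, `COC(=O)[C@:4]12[CH:1]=[CH:8][C@H:6]([O:5][C:2]1=O)[C@@H](OC)C2`, a bicycle with C4 and C6 as its bridgeheads. Three bridges join these two atoms. In the lactone bridge, C2 is bonded to C4, O5 is bonded to C6, and C2 also bears a carbonyl oxygen. In the alkene bridge, C1 is bonded to C4, C8 is bonded to C6, and C1-C8 is drawn as a double bond. The saturated bridge has a methylene carbon on C4 and the methoxy-bearing carbon on C6. C4 carries no hydrogen; its four neighbours are C2, C1, the methylene carbon and the ester carbon. C6 carries one hydrogen beside O5, C8 and the methoxy-bearing carbon.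

The right side holds two molecules. Carbon dioxide, `O=[C:2]=[O:5]`, contains C2, O5 and the former carbonyl oxygen. The other product, `COC(=O)[C:4]1=[CH:1][CH:8]=[CH:6][C@@H](OC)C1`, is a cyclohexadiene with a single six-membered carbon ring. C4-C2 breaks and C6-O5 breaks. C4-C1 rises to a double bond, and C8-C6 rises to a double bond. C1-C8 drops to a single bond. O5-C2 rises to a double bond. C4 and C6, both stereocentres on the left, are alkene carbons on the right, with the ester group on C4 and one hydrogen on C6.

One set of geometries, optimised at B3LYP-D3(BJ)/def2-SVP, serves both levels; a reaction energy is the difference between the separate, relaxed molecules of the two sides; electronic energies in the gas phase are used throughout.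

From M06-2X/def2-TZVP to ωB97M-V/def2-TZVP this step's reaction energy goes from -8.6 kcal/mol to -6.2 kcal/mol; that is a shift of +2.4 kcal/mol.

For this class (384 counted steps), the median shift is +1.8 kcal/mol and eight of ten fall between +1.4 kcal/mol and +2.4 kcal/mol; this step, one of those counted, lies at the upper end of that span.

For a further step of this class, the estimate of the reaction energy at ωB97M-V/def2-TZVP is the value at M06-2X/def2-TZVP plus 1.8 kcal/mol, allowing 0.6 kcal/mol (how far that span reaches from its median); such a margin covers the move from one level to the other and says nothing of the error left at the second.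

For this step the rule yields -8.6 kcal/mol plus 1.8 kcal/mol, that is -6.8 kcal/mol; at ωB97M-V/def2-TZVP the calculation gives -6.2 kcal/mol, a gap of 0.6 kcal/mol, inside the margin.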